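Put yourself where the forecaster stood. It could see the two structures, the bonds that change and what was being asked, and it could see no number from the calculation. Here is what it had in front of it, and what you have too: `C1[N:6](Cc2oc(nn2)-c2c(cc(cc2)O)O)C[C@H](C(=O)O)CC1.CNC([CH2:3][Cl:1])=O>>CNC(=O)[CH2:3][N@@+:6]1(Cc2nnc(-c3ccc(O)cc3O)o2)CCC[C@@H](C(=O)O)C1.[Cl-:1]`.

What happens here is a substitution of halide by a tertiary amine.

What can you read off the drawing? The substrate holds a six-membered ring with one nitrogen and a carboxylic acid on it. That nitrogen is N6, and it has three carbon neighbours. In the chloroacetamide, C3 lies between the amide carbonyl and Cl1. N6-C3 forms and C3-Cl1 breaks.

What would you make of that with no computer at hand? The forecaster reasoned that two neutral molecules would give an ammonium cation and a chloride anion, and that this charge separation should raise the barrier. The forecaster thought the carbonyl next to C3 would activate that carbon. It reasoned that the amide hydrogen might lean toward the departing chloride, and that the carboxylic acid might offer similar help. Against that, the forecaster argued that N6 would be a weak nucleophile, since its substituent should draw electron density away. It also expected a tertiary nitrogen to be hard to reach. The forecaster assumed that bringing two molecules together would add an entropy penalty to the electronic barrier.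

And the lengths? The forecaster reasoned that C3-Cl1 should stretch well beyond its normal length. It argued that the chloride would need to be largely ionized at the saddle point. The forecaster expected N6-C3 to be somewhat longer than in the product, and it thought that bond would be fairly advanced.

A neural network potential named OrbMol v2 supplied both energies and geometries. Gas-phase free energy (298 K, 1 atm, low modes after Grimme) is meant, measured from the isolated molecules, save where noted.

How high is the climb? The step has a barrier that comes to 43.0 kcal/mol. The blind forecast of 33.0 kcal/mol for the barrier was 10.0 kcal/mol too low. The path was traced from one initial conformer.

Now the geometry. GFN2-xTB gave charges and Wiberg bond orders.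

Take the nitrogen side. Here you find an N6-C3 length of 1.51 Å at the end of the path and N6-C3 measuring 1.98 Å in the transition structure. The forecast of 2.00 Å for N6-C3 proved 0.02 Å too long.

How much of each bond is present at the saddle point? The two changing bonds carry an N6-C3 bond order of 0.42 and a C3-Cl1 bond order of 0.43. The reacting atoms make an angle N6-C3-Cl1 of 161° at the saddle.

What of the bond to chlorine? You find C3-Cl1 at 1.79 Å at the reactant end of the path and C3-Cl1 measuring 2.42 Å at the saddle. The forecast of 2.42 Å for C3-Cl1 turned out right to the printed digit. The potential was built to copy ωB97M-V/def2-TZVPD.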